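What are the barrier and the transition-state geometry of the step `c12[nH]cc(c2cc(F)cn1)-c1ncc(F)c(N[C@@H]([CH2:3])C(CC)CC)n1.O(C)C(=O)[CH:1]=[CH2:9]>>CCC(CC)[C@@H](Nc1nc(-c2c3cc(cnc3[nH]c2)F)ncc1F)[CH2:3][CH2:9][CH:1]C(OC)=O`? C3 is a methylene radical carbon, bonded to a carbon that bears a branched alkyl group and the nitrogen attached to the fluorinated pyrimidine ring. C9 is the terminal methylene of methyl acrylate and carries no substituent, and C1 bears the ester group. C3-C9 forms as the one new bond, and C9-C1 becomes a single bond. The radical centre in the drawn product sits on C1, next to the ester group. What happens here is an addition of a carbon radical to an alkene that bears an acceptor group.

The forecaster reasoned that the primary radical at C3 should be mildly nucleophilic. It expected polar donation into the acrylate to suit that radical. The forecaster judged that the unsubstituted C9 should offer an open target. It expected an early transition state since the step should be clearly exothermic. The forecaster reasoned that the forming bond should be long there. The forecaster assumed that contact between the partners would be partly given up at the transition state. It expected free energy to add a further penalty because soft modes should tighten.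

The alkene bond appears as C9-C1 at 1.32 Å at the path's reactant end. The optimised structures give C3-C9 measuring 2.31 Å at the saddle point, with C9-C1 at 1.35 Å at the saddle point. Concerning the forming bond, the guess of 2.29 Å for C3-C9 was 0.02 Å too short. Both bonds are drawn single on the right, with a C3-C9 distance of 1.54 Å at the end of the path and C9-C1 at 1.48 Å at the product end.

Energies are gas-phase free energy (low modes treated after Grimme, 1 atm and 298 K), counted from the partners' complex. The coordinates and energies are those of the neural network potential OrbMol v2. The step comes out with a barrier of 7.9 kcal/mol. The blind forecast of 8.0 kcal/mol for the barrier lay 0.1 kcal/mol too high. The energy balance of the step shows a reaction energy that comes to -24.0 kcal/mol from the first minimum to the last. A single arrangement and conformer of the partners was followed, and a lower one is not ruled out. The potential approximates ωB97M-V with def2-TZVPD.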